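Let us start with what the forecaster could see, and what it could not. It had the two drawn structures, the list of bonds that change, and the question. It had no number from any calculation. You have the same view for a moment, so look at the ring with me.

The reactant is `O=C1[C@@H](O)[CH2:6][NH:1][CH2:3]1`, a ring of five atoms with a ketone, a hydroxyl group and an amine nitrogen, N1. On either side of N1 stands a methylene carbon, C3 and C6. What has to happen? C3-H3 breaks, C6-H6 breaks, and H6-H3 forms, and a hydrogen molecule leaves. What stays is `[O-]C1=[CH:3][NH:1][CH+:6][C@@H]1O`, drawn with a negative oxygen and a positive C6. The reacting atoms H3, C3, N1, C6 and H6 make a ring of five at the transition state.

How did the forecaster reason from there? The forecaster reasoned that the product carries separated charges with nothing around it to stabilise them. It reasoned that the step should therefore cost a great deal of energy. The forecaster argued that the two hydrogens sit on carbons held apart by nitrogen, so that the ring would have to twist to bring them near each other. It expected both bonds to hydrogen to be stretched while this happens. In the forecaster's view a loss of hydrogen across three atoms should be costlier than one from neighbouring carbons. From the energy cost it inferred that the transition state should look like the product. C3-H3 was expected to stand beyond a normal single bond. The new bond between the hydrogens was expected to stand only a little above its value in the free molecule. The barrier should then be very large.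

Now to the calculation, geometry before energy. For the bonds to hydrogen the calculation gives C3-H3 at 1.11 Å at the reactant end of the path and C6-H6 at 1.11 Å. At the saddle point the calculation gives lengths of 0.98 Å for H6-H3 and 1.49 Å for C6-H6 and 1.79 Å for C3-H3 at the transition state. For the two breaking bonds side by side, C3-H3 at the transition state, 1.79 Å, is longer than C6-H6, 1.49 Å. The hydrogen molecule ends with H6-H3 at 0.76 Å at the product end of the path.

How far has each bond changed? A word on definitions is needed here: charges are IAO charges and bond orders are Wiberg bond orders in the IAO basis, at B3LYP-D3(BJ)/def2-SVP. By that count, C3-H3 has covered 68% of the way to its product bond order at the transition state, while C6-H6 has covered 54% of the way to its product bond order and H6-H3 has covered 51% of the way to its product bond order. The calculation also finds that on average the three forming and breaking bonds stand at 58% of their change in bond order. The bond beside the leaving hydrogen takes part too, and the calculation gives C6-N1 with a bond order of 1.24. As for the course of the path, the path has a single stage.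

And the charges on the two hydrogens? The calculation starts from H3 with a charge of 0.13 e at the reactant end of the path and H6 with a charge of 0.10 e. At the saddle point it gives H3 with a charge of -0.02 e at the transition state and H6 with a charge of 0.02 e.

Now you need an energy. Here is the convention: the level is ωB97M-V/def2-TZVP//B3LYP-D3(BJ)/def2-SVP in the gas phase and the energies are given in electronic energy, unless something else is named; a barrier is counted from the minimum at the reactant end of the path. How high is the climb? The calculation gives a 67.6 kcal/mol barrier in electronic energy above the minimum at the reactant end of the path at ωB97M-V/def2-TZVP//B3LYP-D3(BJ)/def2-SVP in the gas phase. Across the methods, the same saddle point gives a barrier in electronic energy above the minimum at the reactant end of the path in the gas phase of 60.5 kcal/mol at B3LYP-D3(BJ)/def2-SVP, 68.3 kcal/mol at M06-2X/def2-TZVP and 67.6 kcal/mol at ωB97M-V/def2-TZVP. From end to end the calculation gives a reaction energy of 52.2 kcal/mol in electronic energy between the minima at the two ends of the path at ωB97M-V/def2-TZVP//B3LYP-D3(BJ)/def2-SVP in the gas phase.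

That leaves the guesses, one at a time. On the new bond between the hydrogens: the blind forecast of 0.95 Å for H6-H3 at the transition state came out 0.03 Å too short, which counts as a hit. On the breaking bond at C3: the forecast of 1.55 Å for C3-H3 came out 0.24 Å too short. On the look of the saddle point: the blind forecast that the transition state would be late does not hold: the transition state is central. On the height of the climb: the blind forecast of 105.0 kcal/mol for the barrier in electronic energy above the minimum at the reactant end of the path at ωB97M-V/def2-TZVP//B3LYP-D3(BJ)/def2-SVP in the gas phase came out 37.4 kcal/mol too high.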